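On seeing `O1[C@@H]2[C@H]1[CH2:1][C@@H:3]2[OH:2]` beside `O1[C@@H]([CH:3]=[O:2])[C@H]1[CH3:1]`, the forecaster thought of a ring cleavage in a bicyclic alcohol. The drawn structures show a four-membered carbon ring fused to an epoxide, with a hydroxyl group on C3. In the product the epoxide is still there, bearing a methyl group on one carbon and a formyl group on the other.

Which bonds have to change? C3-C1 breaks, and with it the four-membered ring opens. O2-H2 breaks, and C1-H2 forms, which turns the methylene carbon C1 into a methyl carbon. The reacting atoms O2, H2, C1 and C3 make up a ring of four atoms at the transition state.

How costly would such a passage be? The forecaster reasoned that a hydrogen crossing a breaking carbon-carbon bond in a four-atom ring would have poor orbital overlap. It reasoned that such a shift would be costly by nature. The forecaster argued that opening the small fused ring would pay back part of the cost at once. It thought that the carbonyl group growing at C3 would pull the reaction toward the product. Weighing the one against the other, the forecaster expected a barrier reduced by these helps.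

What would the geometry look like? The forecaster pictured C3-C1 as clearly stretched at the saddle point. It expected H2 to lie roughly midway between O2 and C1. The forecaster judged that breaking and making would both have progressed while the carbonyl group would still be incomplete, and it concluded that the transition state would be central.

Now the geometry from the calculation. It starts with a C3-C1 distance of 1.58 Å at the reactant end of the path and an O2-H2 distance of 0.97 Å. At the saddle point the calculation gives lengths of 1.55 Å for C1-H2 and 1.29 Å for O2-H2 and 2.00 Å for C3-C1 at the transition state. The new bond to hydrogen ends with a C1-H2 distance of 1.10 Å at the product end of the path.

How far has each bond come? A convention is needed here: by bond order is meant the Wiberg bond order in the IAO basis, by charge the IAO charge, at B3LYP-D3(BJ)/def2-SVP. According to the calculation, C3-C1 stands at 54% of its change in bond order at the transition state, and O2-H2 stands at 68% of its change in bond order. For the bond being made, C1-H2 stands at 23% of its change in bond order. Over the set, on average the three forming and breaking bonds stand at 49% of their change in bond order. The calculation also gives a synchronicity of 0.73 at the transition state, and the path runs in one stage.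

Where does the charge sit? The calculation finds C1 with a charge of -0.28 e at the reactant end of the path and C1 with a charge of -0.43 e at the transition state. The migrating atom appears as H2 with a charge of 0.39 e.

How high is the passage? For what comes next, energies are given in electronic energy at ωB97M-V/def2-TZVP//B3LYP-D3(BJ)/def2-SVP in the gas phase, unless something else is named, and a barrier is counted from the minimum at the reactant end of the path. The calculation gives a barrier of 78.8 kcal/mol in electronic energy above the minimum at the reactant end of the path at ωB97M-V/def2-TZVP//B3LYP-D3(BJ)/def2-SVP in the gas phase. For the step from end to end it gives a reaction energy of -14.3 kcal/mol in electronic energy between the minima at the two ends of the path at ωB97M-V/def2-TZVP//B3LYP-D3(BJ)/def2-SVP in the gas phase.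

Then the verdicts, one item at a time. On the breaking ring bond: the blind forecast of 2.10 Å for C3-C1 at the transition state came out 0.10 Å too long, which counts as a hit. On the new bond to hydrogen: the forecast of 1.40 Å for C1-H2 came out 0.15 Å too short, which counts as a hit. On the place of the saddle point along the path: the blind forecast that the transition state would be central holds: the transition state is central. On the barrier: the blind forecast of 56.0 kcal/mol for the barrier in electronic energy above the minimum at the reactant end of the path at ωB97M-V/def2-TZVP//B3LYP-D3(BJ)/def2-SVP in the gas phase came out 22.8 kcal/mol too low.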